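What is the barrier of the step below, and what does that number mean in each kind of energy and from each starting point?

The reactant `COC(=O)[C:10]1=[C:9](c2cccc(C#N)c2)[N:8](C)[C:1](=[O:3])[C:5]1=[O:2]` is a five-membered ring. N8 carries a methyl group and is bonded to C1 and C9. C1 bears O3 and is bonded to C5, which bears O2. C10 carries the ester group, and C9 carries an aryl group with a cyano group. The step as drawn is `COC(=O)[C:10]1=[C:9](c2cccc(C#N)c2)[N:8](C)[C:1](=[O:3])[C:5]1=[O:2]>>COC(=O)[C:10](/[C:9](c1cccc(C#N)c1)=[N:8]/C)=[C:5]=[O:2].[C-:1]#[O+:3]`.

The step drawn here, read from left to right, is a loss of carbon monoxide from a pyrrole-2,3-dione to an imidoylketene.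

N8-C1 and C1-C5 break, and C1 leaves with O3. N8-C9 rises to a double bond, C5-C10 rises to a double bond, and C10-C9 drops to a single bond.

The forecaster reasoned that the bond between the adjacent carbonyl carbons was weak. It reasoned that the ester and aryl groups should ease the transition state slightly through conjugation. It thought that the electron-poor aryl group would slightly dampen the push of the nitrogen. The forecaster judged the barrier from these points. The forecaster reasoned that two sigma bonds would be lost on the way to the products. It expected one new pi bond and the strong triple bond of carbon monoxide in return. It thought that the amide stabilisation would be given up. It expected the products to lie above the reactant in electronic energy.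

The level is ωB97M-V/def2-TZVP//B3LYP-D3(BJ)/def2-SVP in the gas phase and the energies are given in electronic energy, unless something else is named; a barrier is counted from the reactant at its lowest located minimum. The calculation assigns the step a barrier in electronic energy above the reactant at its lowest located minimum at ωB97M-V/def2-TZVP//B3LYP-D3(BJ)/def2-SVP in the gas phase that comes to 41.9 kcal/mol. The blind forecast of 33.0 kcal/mol for the barrier in electronic energy above the reactant at its lowest located minimum at ωB97M-V/def2-TZVP//B3LYP-D3(BJ)/def2-SVP in the gas phase came out 8.9 kcal/mol too low.

The zero-point term comes in next, and the step shows a barrier in electronic energy with zero-point energy above the reactant at its lowest located minimum at ωB97M-V/def2-TZVP//B3LYP-D3(BJ)/def2-SVP in the gas phase that comes to 38.6 kcal/mol. The enthalpy of activation is the enthalpy difference between the saddle point and the reactant, with the zero-point and thermal terms included. Here the step has a barrier in enthalpy above the reactant at its lowest located minimum at ωB97M-V/def2-TZVP//B3LYP-D3(BJ)/def2-SVP in the gas phase that comes to 39.3 kcal/mol. Free energy is the following kind, with a barrier in free energy (harmonic, 1 atm) above the reactant at its lowest located minimum at ωB97M-V/def2-TZVP//B3LYP-D3(BJ)/def2-SVP in the gas phase that comes to 37.6 kcal/mol. Going from electronic energy to free energy (harmonic, 1 atm) at B3LYP-D3(BJ)/def2-SVP in the gas phase lowers the barrier, counted from the reactant at its lowest located minimum, by 4.3 kcal/mol. The treatment of low modes brings a barrier in free energy (low modes after Grimme, 1 atm) above the reactant at its lowest located minimum at ωB97M-V/def2-TZVP//B3LYP-D3(BJ)/def2-SVP in the gas phase that comes to 37.9 kcal/mol. The standard state is the last setting, and it gives a barrier in free energy (low modes after Grimme, 1 M) above the reactant at its lowest located minimum at ωB97M-V/def2-TZVP//B3LYP-D3(BJ)/def2-SVP in the gas phase that comes to 37.9 kcal/mol. Its harmonic counterpart is a barrier in free energy (harmonic, 1 M) above the reactant at its lowest located minimum at ωB97M-V/def2-TZVP//B3LYP-D3(BJ)/def2-SVP in the gas phase that comes to 37.6 kcal/mol.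

The count has a second starting point. The minimum at the reactant end of the path is a zero of its own, and from it the step has a barrier in electronic energy above the minimum at the reactant end of the path at ωB97M-V/def2-TZVP//B3LYP-D3(BJ)/def2-SVP in the gas phase that comes to 41.7 kcal/mol.

Where does the step lead? The path has a 34.8 kcal/mol reaction energy in electronic energy between the minima at the two ends of the path at B3LYP-D3(BJ)/def2-SVP in the gas phase. The path also has a 25.3 kcal/mol reaction energy in electronic energy between the minima at the two ends of the path at ωB97M-V/def2-TZVP//B3LYP-D3(BJ)/def2-SVP in the gas phase. The step has a 27.9 kcal/mol reaction energy in electronic energy between the separate, relaxed molecules of the two sides at ωB97M-V/def2-TZVP//B3LYP-D3(BJ)/def2-SVP in the gas phase. The blind forecast of 9.0 kcal/mol for the reaction energy in electronic energy between the separate, relaxed molecules of the two sides at ωB97M-V/def2-TZVP//B3LYP-D3(BJ)/def2-SVP in the gas phase came out 18.9 kcal/mol too low.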